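We begin with the bonds, and here is the reaction as drawn: `COC[C:6]1=[CH:5][C:7](=O)[C@H:4]1[Si](C)(C)C>>COC/[C:6]([CH:5]=[C:7]=O)=[CH:4]/[Si](C)(C)C`. One bond has to break, C7-C4, and the drawing marks no bond as forming between atoms that were apart. What does that do to the molecule? The reactant, `COC[C:6]1=[CH:5][C:7](=O)[C@H:4]1[Si](C)(C)C`, holds a four-membered ring with a ketone in it. Now read the labels round that ring. C7 carries the carbonyl oxygen, C4 carries the trimethylsilyl group and a hydrogen, C6 carries the methoxymethyl group, and C5 carries a hydrogen. Cut C7-C4 and the ring is an open chain.

What happens to the other bonds in the ring? You can read that off the two drawings. C7-C5 rises to a double bond, and C7 keeps its oxygen: you now have a ketene at that end of the chain. C6-C4 rises to a double bond. C5-C6 drops to a single bond. Check it for yourself: the atoms C4, C6, C5 and C7 stay in one chain, and the link between C7 and C4 is the only one cut.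

Where, then, is the fork? Look at the new C6-C4 double bond. C4 bears the trimethylsilyl group, and C6 bears the methoxymethyl group and the ketene arm. That double bond can come out in two ways, and each way gives its path a name. You have just read the E-alkene path. The Z-alkene path is drawn as `COC[C:6]1=[CH:5][C:7](=O)[C@@H:4]1[Si](C)(C)C>>COC/[C:6]([CH:5]=[C:7]=O)=[CH:4]\[Si](C)(C)C`. The reactants drawn for the two paths are mirror images, but either enantiomer can take either path. C7-C4 breaks on both paths, with the same atoms involved. The difference lies in the name of the alkene.

That leaves three open questions. Where along the way does the saddle point stand? How high is it on each path? And what, if anything, tells the two transition states apart?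

Take the saddle points now, and note the convention for anything said about bonds and atoms there: the charges are IAO charges and the bond orders are of Wiberg's kind, in the IAO basis, at B3LYP-D3(BJ)/def2-SVP. Where do they stand between ring and open chain? In the calculation, the transition state is central in both paths.

Now you want heights, and heights need a convention too: the level is ωB97M-V/def2-TZVP//B3LYP-D3(BJ)/def2-SVP in the gas phase and the energies are given in electronic energy, unless something else is named; a barrier is counted from the reactant at its lowest located minimum. How high are the two saddle points? As computed, from the E-alkene path to the Z-alkene path the barrier in electronic energy above the reactant at its lowest located minimum at ωB97M-V/def2-TZVP//B3LYP-D3(BJ)/def2-SVP in the gas phase goes up by 5.7 kcal/mol, from 23.2 kcal/mol to 28.9 kcal/mol. With both numbers in front of you, here is the verdict on the fork: the E-alkene path is favoured over the Z-alkene path, of the paths computed.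

What sets the two transition states apart? Look at the atoms of the breaking bond, C7 and C4, in the optimised structures: the two paths are about the same in the C7-C4 distance, the charge on C7 and the charge on C4, all at the transition state.

And the two open chains, how do they compare with their rings? In the calculation, the reaction energy in electronic energy between the reactant and the product, each at its lowest located minimum at ωB97M-V/def2-TZVP//B3LYP-D3(BJ)/def2-SVP in the gas phase on the E-alkene path, -2.5 kcal/mol, and that on the Z-alkene path, -2.2 kcal/mol, are about the same.

The optimised structures also carry energies of their own, and from those, the barrier in electronic energy above the reactant at its lowest located minimum at B3LYP-D3(BJ)/def2-SVP in the gas phase on the E-alkene path, 21.7 kcal/mol, is lower than that on the Z-alkene path, 26.0 kcal/mol.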